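Look at the groups around the reacting atoms in `C[C:7]([CH:8]=[CH2:5])=[CH2:6].C1CC1[CH:1]=[O:3]>>C[C:7]1=[CH:8][CH2:5][O:3][C@H:1](C2CC2)[CH2:6]1`. The step drawn here, read from left to right, is a hetero-Diels-Alder reaction of a diene with a heterodienophile.

What sits where? You have two molecules. The diene `[CH2:5]=[CH:8][C:7](=[CH2:6])C` is a chain of four carbons running C6, C7, C8, C5, with a double bond C6-C7, a double bond C8-C5 and a single bond C7-C8 between them. Both ends, C6 and C5, are methylene ends, each with two hydrogens. Which inner carbon carries the substituent? C7 carries a methyl group and is bonded to C6; C8 carries one hydrogen and is bonded to C5. The aldehyde `[O:3]=[CH:1]C1CC1` has C1 double-bonded to O3, and C1 carries one hydrogen and a cyclopropyl group, a ring of three carbons attached through one of its ring carbons. O3 carries nothing further.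

Which atoms meet? The new bond C6-C1 joins the methylene end beside the methyl-bearing carbon to the aldehyde carbon, and the new bond C5-O3 joins the other methylene end to the oxygen. What becomes of the old bonds? C6-C7 drops to a single bond, C8-C5 drops to a single bond, and C1-O3 drops to a single bond, while C7-C8 rises to a double bond. At the saddle point the reacting atoms form a ring of six atoms, and the shape is exo.

And the product `C[C:7]1=[CH:8][CH2:5][O:3][C@H:1](C2CC2)[CH2:6]1`? It has a new six-membered ring with O3 as its one oxygen; C7 bears the methyl group, and C1 bears the cyclopropyl group and a hydrogen and is drawn as a stereocentre.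

The geometries come from B3LYP-D3(BJ)/def2-SVP; the barriers, electronic energies in the gas phase, count from the separated molecules. The barrier of this step: 24.8 kcal/mol at B3LYP-D3(BJ)/def2-SVP; 29.5 kcal/mol at ωB97M-V/def2-TZVP; the move, +4.7 kcal/mol. That move has a median of +5.2 kcal/mol in its class (638 steps computed alike) and runs from +1.3 kcal/mol to +9.4 kcal/mol in eight of ten: this step lies inside that span. What to allow for on a next step of this class computed alike: 4.2 kcal/mol around the barrier at B3LYP-D3(BJ)/def2-SVP with the class's median added, as in eight of ten or more of these steps. Tried on this step: 30.0 kcal/mol expected, 29.5 kcal/mol found at ωB97M-V/def2-TZVP: off by 0.5 kcal/mol, inside the allowance.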